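Which bonds have to be made and broken in `C#[CH:1].C[N:2](O)[C:9](N)=O>>C#[C:1][N:2](C)O.N[CH:9]=O`?

A carbon-hydrogen bond forms, a carbon-nitrogen bond forms, a carbon-hydrogen bond breaks and a carbon-nitrogen bond breaks: this pattern the step shares with the other members of its class, steps that start from two molecules, all from a public data set, all recomputed alike. Of a structure only the changing bonds, and which of them have an atom in common, decide on membership; 9 non-hydrogen atoms is the largest member's size.

Here are those bonds by label: C9-H1 forms, N2-C1 forms, C1-H1 breaks and N2-C9 breaks. The molecule `C#[CH:1]` is acetylene, two carbons joined by a triple bond with one hydrogen on each; C1 is one of these carbons and H1 is its hydrogen. The molecule `C[N:2](O)[C:9](N)=O` holds the other two reacting atoms. C9 is a carbonyl carbon: it bears a doubly bonded oxygen and an amino group, and its remaining bond goes to N2. Beside C9, N2 bears a methyl group and a hydroxyl group. At the saddle point C1, H1, C9 and N2 form a ring of four atoms. In the products C1 bears N2 where it bore H1, and C9 bears the former H1 where it bore N2. One of them, `C#CN(C)O`, is an alkyne with a nitrogen on one end, and that nitrogen carries the methyl and hydroxyl groups. The other, `NC=O`, is formamide.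

Electronic energies in the gas phase, barriers from the separated molecules; both levels on geometries from B3LYP-D3(BJ)/def2-SVP. The barrier of this step: 74.8 kcal/mol at B3LYP/def2-SVP; 69.5 kcal/mol at B3LYP-D3(BJ)/def2-SVP; the move, -5.3 kcal/mol. The 60 steps of its class computed alike show -6.4 kcal/mol in the median for that change, eight of ten between -8.8 kcal/mol and -4.9 kcal/mol: this step lies inside that span. What to allow for on a next step of this class computed alike: 2.4 kcal/mol around the barrier at B3LYP/def2-SVP with the class's median added, as in eight of ten or more of these steps. This step's own barriers, 74.8 kcal/mol at B3LYP/def2-SVP and 69.5 kcal/mol at B3LYP-D3(BJ)/def2-SVP, differ by 5.3 kcal/mol; the class's median added gives a sum of 68.4 kcal/mol, 1.1 kcal/mol away: within the allowance. This step is one of the 60 steps counted.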